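The 4-fluorophenyl member: `C[SiH2:7][CH2:4]/[CH:2]=[CH:5]/c1ccc(F)cc1>>C[SiH2:7][C@H:5](c1ccc(F)cc1)[CH:2]=[CH2:4]`

The benzyl member: `C[SiH2:7][CH2:4]/[CH:2]=[CH:5]/Cc1ccccc1>>C[SiH2:7][C@@H:5](Cc1ccccc1)[CH:2]=[CH2:4]`

Read from left to right, both reactions drawn here are of one class: each is a 1,3-silyl shift of an allylsilane.

Unchanged in both members: the silicon atom Si7, which carries one methyl group and two hydrogens, and the three-carbon chain attached to it. Si7 is bonded to the methylene carbon C4, C4 is bonded to C2, and C2 is joined to C5 by a double bond. In both reactions, Si7-C5 forms and Si7-C4 breaks, moving silicon from one end of the chain to the other. Along the chain, C4-C2 rises to a double bond and C2-C5 drops to a single bond.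

The one group that differs sits on C5, the alkene carbon that takes up silicon. In the 4-fluorophenyl member, a benzene ring is bonded directly to C5, with fluorine on the ring carbon para to that attachment. In the benzyl member, C5 carries a methylene carbon, which in turn carries an unsubstituted phenyl ring.

Each product has a terminal vinyl group, made up of C2 and C4, on C5. C5 is now a stereocentre with four different partners: silicon, hydrogen, C2 and the varied group. Si7 keeps its methyl group and both hydrogens.

Both levels use one set of geometries, optimised at B3LYP-D3(BJ)/def2-SVP; which barrier is the lower is said only for gaps over 1.0 kcal/mol; both members' barriers are counted from the reactant at its lowest located minimum; every barrier below is an electronic energy in the gas phase. The 4-fluorophenyl member comes to a barrier of 49.9 kcal/mol at B3LYP/def2-SVP, the benzyl member to one of 53.4 kcal/mol, a gap of 3.5 kcal/mol with the 4-fluorophenyl member as the lower. At B3LYP-D3(BJ)/def2-SVP one finds a barrier of 47.9 kcal/mol for the 4-fluorophenyl member and of 53.1 kcal/mol for the benzyl member; the 4-fluorophenyl member's is the lower by 5.2 kcal/mol. From B3LYP/def2-SVP to B3LYP-D3(BJ)/def2-SVP the 4-fluorophenyl member's barrier moves by -2.0 kcal/mol and the benzyl member's by -0.3 kcal/mol; with its sign, as the benzyl member's barrier less the 4-fluorophenyl member's, the gap reads +3.5 kcal/mol and then +5.2 kcal/mol: a move of 1.7 kcal/mol. With 257 pairs of 198 reactions of this class counted, 2.0 kcal/mol is the median size of a barrier's move and 0.4 kcal/mol that of a gap's; eight of ten gaps move by 0.9 kcal/mol or less; of the 167 pairs whose gap is called at B3LYP/def2-SVP, the order at B3LYP-D3(BJ)/def2-SVP is the same in 152, the reverse in none and too close to call in 15; this pair is one of those counted. Turning to a further pair of the class, carry the gap over from B3LYP/def2-SVP to B3LYP-D3(BJ)/def2-SVP unchanged and allow 0.9 kcal/mol, which covers eight cases of ten; against a gap's 0.4 kcal/mol, a barrier's own median move is 2.0 kcal/mol: twice as much or more; none of these numbers says how accurate either level is. Worked on this pair: a move of 1.7 kcal/mol, beyond the allowance of 0.9 kcal/mol; the order of the two holds, with the 4-fluorophenyl member the lower at B3LYP/def2-SVP as at B3LYP-D3(BJ)/def2-SVP.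

How often such an estimate holds was counted on some computed cases of the class; for further cases it may hold less often.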